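The bonds to be made and broken are read from the labelled reaction, `Clc1ccc([N+:10](=[CH2:5])[CH-:7]/[CH:2]=[CH:9]\[CH3:8])cc1>>Clc1ccc([N:10]([CH3:5])/[CH:7]=[CH:2]\[CH:9]=[CH2:8])cc1`: H8-C5 forms and H8-C8 breaks. The step drawn here, read from left to right, is a [1,6] shift of hydrogen from a methyl group, cis to the dipole on the far carbon of the vinyl group, to the methylene end of a vinyl azomethine ylide, giving an N-methyl-1-aminodiene. On the left stands `[CH2:5]=[N+:10]([CH-:7]/[CH:2]=[CH:9]\[CH3:8])c1ccc(Cl)cc1`, a molecule neutral overall that carries two formal charges. N10, which bears a para-chlorophenyl group, has the formal plus charge, and C7 has the formal minus charge. The N10-C5 bond is drawn double, and C5 is a methylene carbon with two hydrogens. C8 holds three hydrogens, H8 among them, and the C2-C9 bond is drawn double. On the right stands `[CH2:8]=[CH:9]/[CH:2]=[CH:7]\[N:10]([CH3:5])c1ccc(Cl)cc1`, which has no formal charges. The former H8 is now bonded to C5, which makes C5 the carbon of a methyl group with three hydrogens, and N10-C5 drops to a single bond. C8 has two hydrogens left and is the terminal methylene carbon of the diene, with C8-C9 risen to a double bond. C9-C2 drops to a single bond. C2-C7 rises to a double bond, drawn with N10 and C9 cis. The two carbons that exchange H8, C8 and C5, are the ends of a chain of six atoms: C8, C9, C2, C7, N10 and C5. Both reaction energies are taken between the reactant and the product, each at its lowest located minimum, the reactant side's energy being taken off the product side's; throughout this class one molecule becomes another; the level is B3LYP-D3(BJ)/def2-SVP in the gas phase, for geometries and harmonic frequencies too; free energies are for ideal gases at 298.15 K, each species at 1 atm; the entropy term of a correction is minus that temperature times the change of entropy, so a loss of entropy gives it a plus sign. The electronic reaction energy of this step, -25.4 kcal/mol, becomes -23.7 kcal/mol in free energy: the correction amounts to +1.7 kcal/mol. +0.6 kcal/mol is the entropy term by itself: with the count of molecules unchanged, translation carries over and rotation nearly so; the rest of the correction, +1.1 kcal/mol, is zero-point energy and thermal enthalpy. Leaving the class aside and counting all 17,607 computed steps in which one molecule becomes another, none larger than 26 non-hydrogen atoms, the corrections centre on a median of +0.1 kcal/mol, with four in five between -1.6 kcal/mol and +3.1 kcal/mol; a step of an unknown class can go by the rule by the count of molecules: its electronic reaction energy alone, with a margin of 3.0 kcal/mol. Within the class, over 127 counted steps, the correction has its median at +1.4 kcal/mol; +0.3 kcal/mol to +2.5 kcal/mol holds four of five; the step told here stands inside that range. Knowing the class sharpens the estimate: add 1.4 kcal/mol to the electronic reaction energy of a further step to reach the one in free energy, margin 1.1 kcal/mol, and at least four in five of the counted corrections lie that near the median; such a margin covers the correction alone and says nothing of how accurate either reaction energy is; 1.1 kcal/mol on a median correction of 1.4 kcal/mol: more than half: what the class adds for a further step is the direction of the correction more than a number. Here the rule by the count of molecules leaves -25.4 kcal/mol as it stands, and the calculation gives -23.7 kcal/mol: a gap of 1.7 kcal/mol, inside that rule's margin of 3.0 kcal/mol. With the class's median instead, -25.4 kcal/mol plus 1.4 kcal/mol makes -24.0 kcal/mol, 0.3 kcal/mol away from the computed -23.7 kcal/mol, inside the class's margin of 1.1 kcal/mol; the nearer estimate is the class's.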